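In the drawing `CC(C)(C)[C:1]#[CH:6].C1CO[BH:3]O1>>CC(C)(C)[C:1](=[CH2:6])[B:3]1OCCO1`, a tert-butyl group sits on C1, one end of the triple bond, and the other end, C6, carries one hydrogen. In the second molecule the boron, B3, sits in a five-membered ring between two oxygens and carries one hydrogen of its own, H3. Reading across the arrow, C1-B3 forms, C6-H3 forms and B3-H3 breaks. C1-C6 is drawn triple on the left and double on the right. The boron ends up on the carbon that bears the tert-butyl group, and H3 ends up on the terminal carbon. As drawn, from left to right, this step is a hydroboration of an alkyne by a free monomeric borane, boron and hydrogen adding to one side over four centres.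

The saddle point and the minima on both sides were optimised at B3LYP-D3(BJ)/def2-SVP, and every other level named here is a single point on those geometries. A chemist planning around this step has three questions. How high is the barrier? What does the whole step give back? How far do those two figures differ from one level to the next?

Unless something else is named, barriers are counted from the separated molecules and given in electronic energy, in the gas phase, at B3LYP-D3(BJ)/def2-SVP. The calculation gives a barrier that comes to 30.0 kcal/mol in electronic energy above the separated molecules at B3LYP-D3(BJ)/def2-SVP in the gas phase. For the whole step, left to right, it has a reaction energy that comes to -50.6 kcal/mol in electronic energy between the separate, relaxed molecules of the two sides at B3LYP-D3(BJ)/def2-SVP in the gas phase.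

Start by swapping the basis set and keeping the functional. What becomes of the barrier? This single point returns a barrier that comes to 32.0 kcal/mol in electronic energy above the separated molecules at B3LYP-D3(BJ)/6-31G(d)//B3LYP-D3(BJ)/def2-SVP in the gas phase. For the whole step it has a reaction energy that comes to -50.6 kcal/mol in electronic energy between the separate, relaxed molecules of the two sides at B3LYP-D3(BJ)/6-31G(d)//B3LYP-D3(BJ)/def2-SVP in the gas phase. Going from B3LYP-D3(BJ)/def2-SVP to B3LYP-D3(BJ)/6-31G(d)//B3LYP-D3(BJ)/def2-SVP, in electronic energy in the gas phase, raises the barrier, counted from the separated molecules, by 2.0 kcal/mol.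

Now keep that basis set and bring in a different functional. Here the saddle point stands at a barrier that comes to 30.5 kcal/mol in electronic energy above the separated molecules at M06-2X/6-31G(d)//B3LYP-D3(BJ)/def2-SVP in the gas phase. Beside it comes a reaction energy that comes to -49.5 kcal/mol in electronic energy between the separate, relaxed molecules of the two sides at M06-2X/6-31G(d)//B3LYP-D3(BJ)/def2-SVP in the gas phase. Going from B3LYP-D3(BJ)/def2-SVP to M06-2X/6-31G(d)//B3LYP-D3(BJ)/def2-SVP, in electronic energy in the gas phase, moves the barrier, counted from the separated molecules, by 0.5 kcal/mol: the two values count as about the same.

The next question is what that same functional gives on the remaining basis set. This single point supplies a barrier that comes to 33.9 kcal/mol in electronic energy above the separated molecules at M06-2X/def2-TZVP//B3LYP-D3(BJ)/def2-SVP in the gas phase. Opposite it stands a reaction energy that comes to -44.8 kcal/mol in electronic energy between the separate, relaxed molecules of the two sides at M06-2X/def2-TZVP//B3LYP-D3(BJ)/def2-SVP in the gas phase. Going from B3LYP-D3(BJ)/def2-SVP to M06-2X/def2-TZVP//B3LYP-D3(BJ)/def2-SVP, in electronic energy in the gas phase, raises the barrier, counted from the separated molecules, by 3.9 kcal/mol.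

Two further functionals remain, both on that same basis set, and each gets the same two questions. The first yields a barrier that comes to 33.4 kcal/mol in electronic energy above the separated molecules at ωB97X-D/def2-TZVP//B3LYP-D3(BJ)/def2-SVP in the gas phase. Its figure for the whole step is a reaction energy that comes to -47.1 kcal/mol in electronic energy between the separate, relaxed molecules of the two sides at ωB97X-D/def2-TZVP//B3LYP-D3(BJ)/def2-SVP in the gas phase. Going from B3LYP-D3(BJ)/def2-SVP to ωB97X-D/def2-TZVP//B3LYP-D3(BJ)/def2-SVP, in electronic energy in the gas phase, raises the barrier, counted from the separated molecules, by 3.4 kcal/mol. The second brings a barrier that comes to 33.3 kcal/mol in electronic energy above the separated molecules at ωB97M-V/def2-TZVP//B3LYP-D3(BJ)/def2-SVP in the gas phase. Its figure for the whole step is a reaction energy that comes to -46.8 kcal/mol in electronic energy between the separate, relaxed molecules of the two sides at ωB97M-V/def2-TZVP//B3LYP-D3(BJ)/def2-SVP in the gas phase. Going from B3LYP-D3(BJ)/def2-SVP to ωB97M-V/def2-TZVP//B3LYP-D3(BJ)/def2-SVP, in electronic energy in the gas phase, raises the barrier, counted from the separated molecules, by 3.3 kcal/mol.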